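Which bonds have to be made and broken in `O=C(C(F)(F)F)[C:10](/[CH:4]=[CH:1]\[CH:2]=[CH2:8])=[C:3]=[O:6]>>O=C(C(F)(F)F)[C:10]1=[CH:4][CH:1]=[CH:2][CH2:8][C:3]1=[O:6]`? C3-C8 forms, joining the ketene carbon C3 to the methylene end C8, and no bond breaks. Around the new bond the double bonds shift. C10-C4 rises to a double bond. C1-C2 rises to a double bond. C3-C10 drops to a single bond. C4-C1 drops to a single bond. C2-C8 drops to a single bond. The ring that results holds six atoms: C3, C10, C4, C1, C2 and C8. The carbonyl group bearing the trifluoromethyl group stays on C10.

As drawn, from left to right, this step is a six-electron ring closure of a dienylketene to a cyclohexa-2,4-dienone.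

Where do the structures come from? The saddle point and the minima on both sides were optimised at B3LYP-D3(BJ)/def2-SVP in the gas phase. Every other level here is a single point on those structures. Three questions are open. How high is the barrier at each level? How large is the reaction energy at each? And how far does each barrier stand from the one at the level of the geometry?

Barriers are counted from the reactant at its lowest located minimum; unless something else is named they are given in electronic energy, in the gas phase, at B3LYP-D3(BJ)/def2-SVP.

How high is the saddle point, then? The closure of C3-C8 meets a 10.3 kcal/mol barrier in electronic energy above the reactant at its lowest located minimum at B3LYP-D3(BJ)/def2-SVP in the gas phase.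

What do the other levels give on these same structures? Removing the dispersion term and keeping the basis set leaves a 12.1 kcal/mol barrier in electronic energy above the reactant at its lowest located minimum at B3LYP/def2-SVP//B3LYP-D3(BJ)/def2-SVP in the gas phase. A change of basis set brings an 11.4 kcal/mol barrier in electronic energy above the reactant at its lowest located minimum at B3LYP/6-31G(d)//B3LYP-D3(BJ)/def2-SVP in the gas phase. The next pair of levels opens with a 9.0 kcal/mol barrier in electronic energy above the reactant at its lowest located minimum at PBE0-D3(BJ)/def2-SVP//B3LYP-D3(BJ)/def2-SVP in the gas phase. Its second member brings a 10.4 kcal/mol barrier in electronic energy above the reactant at its lowest located minimum at PBE0-D3(BJ)/def2-TZVP//B3LYP-D3(BJ)/def2-SVP in the gas phase. The remaining level brings a 13.6 kcal/mol barrier in electronic energy above the reactant at its lowest located minimum at M06-2X/def2-TZVP//B3LYP-D3(BJ)/def2-SVP in the gas phase.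

What lies between the two ends of the step? For the closed ring set against the open ketene, the calculation reports a -20.9 kcal/mol reaction energy in electronic energy between the separate, relaxed molecules of the two sides at B3LYP-D3(BJ)/def2-SVP in the gas phase. Removing the dispersion term leaves a -19.5 kcal/mol reaction energy in electronic energy between the separate, relaxed molecules of the two sides at B3LYP/def2-SVP//B3LYP-D3(BJ)/def2-SVP in the gas phase. The change of basis set brings a -20.4 kcal/mol reaction energy in electronic energy between the separate, relaxed molecules of the two sides at B3LYP/6-31G(d)//B3LYP-D3(BJ)/def2-SVP in the gas phase. The next pair opens with a -25.3 kcal/mol reaction energy in electronic energy between the separate, relaxed molecules of the two sides at PBE0-D3(BJ)/def2-SVP//B3LYP-D3(BJ)/def2-SVP in the gas phase. Its second member brings a -21.9 kcal/mol reaction energy in electronic energy between the separate, relaxed molecules of the two sides at PBE0-D3(BJ)/def2-TZVP//B3LYP-D3(BJ)/def2-SVP in the gas phase. The remaining level brings a -19.5 kcal/mol reaction energy in electronic energy between the separate, relaxed molecules of the two sides at M06-2X/def2-TZVP//B3LYP-D3(BJ)/def2-SVP in the gas phase.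

How far does each barrier stand from the one at the level of the geometry? At B3LYP-D3(BJ)/def2-SVP, in electronic energy, the D3(BJ) dispersion term lowers the barrier, counted from the reactant at its lowest located minimum, by 1.9 kcal/mol. On the other basis set, set against B3LYP-D3(BJ)/def2-SVP, B3LYP/6-31G(d)//B3LYP-D3(BJ)/def2-SVP raises the barrier, counted from the reactant at its lowest located minimum, by 1.1 kcal/mol, both in electronic energy in the gas phase (this shift includes the effect of dropping the dispersion correction). Then comes the next pair: set against B3LYP-D3(BJ)/def2-SVP, PBE0-D3(BJ)/def2-SVP//B3LYP-D3(BJ)/def2-SVP lowers the barrier, counted from the reactant at its lowest located minimum, by 1.2 kcal/mol, both in electronic energy in the gas phase. For its second member, set against B3LYP-D3(BJ)/def2-SVP, PBE0-D3(BJ)/def2-TZVP//B3LYP-D3(BJ)/def2-SVP moves the barrier, counted from the reactant at its lowest located minimum, by 0.1 kcal/mol, which counts as about the same, both in electronic energy in the gas phase. That leaves one level: set against B3LYP-D3(BJ)/def2-SVP, M06-2X/def2-TZVP//B3LYP-D3(BJ)/def2-SVP raises the barrier, counted from the reactant at its lowest located minimum, by 3.3 kcal/mol, both in electronic energy in the gas phase.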